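Reading `FC(F)(F)C(F)(F)[C:4](/[CH:9]=[CH:6]/CCC[CH:7]=[CH2:8])=[CH2:2]>>FC(F)(F)C(F)(F)[C:4]1=[CH:9][C@@H:6]2CCC[C@@H:7]2[CH2:8][CH2:2]1` from the groups on the reacting atoms: C4 carries a pentafluoroethyl group, C2 next to it is a bare methylene end, C9 carries one hydrogen, and C6 carries one hydrogen plus a tether of three methylene groups.

The step drawn here, read from left to right, is an intramolecular Diels-Alder reaction.

The diene runs C2, C4, C9, C6, with its double bonds between C2 and C4 and between C9 and C6, and the second of these is drawn E. The pentafluoroethyl group is attached to C4 through its difluoromethylene carbon, which in turn carries a trifluoromethyl group. At the other end of the tether stands C7, a carbon with one hydrogen, double-bonded to C8, a second methylene end. One molecule therefore holds the diene and a terminal alkene, linked from C6 to C7.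

Two bonds form. C6-C7 forms between the diene carbon that holds the tether and the inner alkene carbon. C2-C8 forms between the two methylene ends. Nothing breaks outright as drawn. C6-C9, C4-C2 and C7-C8 each drop to a single bond, and C9-C4 rises to a double bond.

The product `FC(F)(F)C(F)(F)[C:4]1=[CH:9][C@@H:6]2CCC[C@@H:7]2[CH2:8][CH2:2]1` has a new six-membered ring of C2, C4, C9, C6, C7 and C8, and a new five-membered ring made of the tether with C6 and C7, the two rings sharing the C6-C7 bond. C4 keeps the pentafluoroethyl group and now bears the ring double bond to C9. C2 and C8 are ring methylenes, and C6 and C7 are drawn as stereocentres, each with one hydrogen.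

Both barriers are electronic energies in the gas phase, counted from the reactant at its lowest located minimum, on geometries from B3LYP-D3(BJ)/def2-SVP. From M06-2X/def2-TZVP to ωB97M-V/def2-TZVP this step's barrier goes from 21.8 kcal/mol to 22.1 kcal/mol: by +0.3 kcal/mol. Its class, 329 steps computed alike, has a median of +0.2 kcal/mol for that change, with eight of ten from -0.2 kcal/mol to +0.7 kcal/mol: this step lies inside that span. Between M06-2X/def2-TZVP and ωB97M-V/def2-TZVP the class's median move is small, +0.2 kcal/mol: on a next step of this class computed alike it is the allowance that counts: 0.5 kcal/mol around the barrier at M06-2X/def2-TZVP with the median added, as in eight of ten or more of these steps. Held against this step: the sum, 22.0 kcal/mol, lies 0.1 kcal/mol from the barrier at ωB97M-V/def2-TZVP, 22.1 kcal/mol: inside the allowance.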